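`FC(F)(F)/[CH:3]=[CH:9]/[CH:1]=[CH2:6].O=C1NC(=O)[CH:2]=[CH:4]1`

The bonds to be made are C6-C4 and C3-C2, in the reaction `FC(F)(F)/[CH:3]=[CH:9]/[CH:1]=[CH2:6].O=C1NC(=O)[CH:2]=[CH:4]1>>O=C1NC(=O)[C@H:2]2[C@@H:3](C(F)(F)F)[CH:9]=[CH:1][CH2:6][C@@H:4]12`. C6-C1, C9-C3 and C4-C2 each drop to a single bond, and C1-C9 rises to a double bond. The step drawn here, read from left to right, is a Diels-Alder reaction. In the diene `[CH2:6]=[CH:1]/[CH:9]=[CH:3]/C(F)(F)F`, C3 carries the trifluoromethyl group and C6 is the methylene end. In `O=C1[CH:4]=[CH:2]C(=O)N1`, C2 and C4 are the two alkene carbons of the five-membered ring, each bonded to a carbonyl carbon. The new six-membered ring runs through C6, C1, C9, C3, C2 and C4. At the transition state the reacting atoms form a ring of six atoms, in the endo arrangement.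

How high is the saddle point? From which starting point is that height counted, how does it shift with the energy method, and does a surrounding medium shift it?

The level is ωB97M-V/def2-TZVP//B3LYP-D3(BJ)/def2-SVP in the gas phase, the energies are given in electronic energy and a barrier is counted from the separated molecules, unless something else is named. The calculation finds a barrier of 14.4 kcal/mol above the separated molecules, in electronic energy at ωB97M-V/def2-TZVP//B3LYP-D3(BJ)/def2-SVP in the gas phase. The two partners also form a complex, the minimum at the reactant end of the path, and that minimum is a starting point of its own. For this saddle point there is also a barrier of 16.4 kcal/mol above the complex of the two partners, in electronic energy at ωB97M-V/def2-TZVP//B3LYP-D3(BJ)/def2-SVP in the gas phase.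

The same question can be put to the method that supplied the structures. Counted from the complex of the two partners the barrier in electronic energy at B3LYP-D3(BJ)/def2-SVP in the gas phase is 4.8 kcal/mol higher than counted from the separated molecules. One caution: in a basis of this size each partner borrows the other's basis functions once the two are close, which lowers the complex and the transition state by a few kcal/mol against the separated molecules (basis-set superposition).

Now the structures stay fixed and the energy method alone changes. The barrier in electronic energy above the separated molecules in the gas phase, always with the saddle point and the minima on both sides as optimised at B3LYP-D3(BJ)/def2-SVP, comes to 6.8 kcal/mol at B3LYP-D3(BJ)/def2-SVP, 13.8 kcal/mol at M06-2X/def2-TZVP, 5.1 kcal/mol at PBE0-D3(BJ)/def2-SVP, 10.9 kcal/mol at ωB97X-D/def2-SVP and 14.4 kcal/mol at ωB97M-V/def2-TZVP. Each method can then be set against the geometry's own. In the first comparison, going from B3LYP-D3(BJ)/def2-SVP to M06-2X/def2-TZVP//B3LYP-D3(BJ)/def2-SVP, in electronic energy in the gas phase, raises the barrier, counted from the separated molecules, by 7.0 kcal/mol. In the next, going from B3LYP-D3(BJ)/def2-SVP to PBE0-D3(BJ)/def2-SVP//B3LYP-D3(BJ)/def2-SVP, in electronic energy in the gas phase, lowers the barrier, counted from the separated molecules, by 1.7 kcal/mol. In the third, going from B3LYP-D3(BJ)/def2-SVP to ωB97X-D/def2-SVP//B3LYP-D3(BJ)/def2-SVP, in electronic energy in the gas phase, raises the barrier, counted from the separated molecules, by 4.1 kcal/mol.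

Last comes a surrounding medium, treated as a continuum, with two models for each of two solvents. For the first solvent, going from the gas phase to a conductor-like polarizable continuum model of acetonitrile at B3LYP-D3(BJ)/def2-SVP, in electronic energy, moves the barrier, counted from the separated molecules, by 1.0 kcal/mol: the two values count as about the same. With the other model, going from the gas phase to the SMD (solvation model based on density) continuum model of acetonitrile at B3LYP-D3(BJ)/def2-SVP, in electronic energy, moves the barrier, counted from the separated molecules, by 0.7 kcal/mol: the two values count as about the same. For the second solvent, going from the gas phase to a conductor-like polarizable continuum model of toluene at B3LYP-D3(BJ)/def2-SVP, in electronic energy, moves the barrier, counted from the separated molecules, by 0.5 kcal/mol: the two values count as about the same. With the other model again, going from the gas phase to the SMD (solvation model based on density) continuum model of toluene at B3LYP-D3(BJ)/def2-SVP, in electronic energy, moves the barrier, counted from the separated molecules, by 0.7 kcal/mol: the two values count as about the same.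

Where does the step lead? The step has a reaction energy that comes to -44.6 kcal/mol between the minima at the two ends of the path, in electronic energy at ωB97M-V/def2-TZVP//B3LYP-D3(BJ)/def2-SVP in the gas phase. The path has a reaction energy that comes to -41.8 kcal/mol between the minima at the two ends of the path, in electronic energy at B3LYP-D3(BJ)/def2-SVP in the gas phase.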